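`[CH2:2]=[S+:4][O-:7].C[C:5](C)=[CH:8]c1cccnc1>>C[C:5]1(C)[O:7][S:4][CH2:2][C@@H:8]1c1cccnc1`

`[CH2:2]=[S+:4][O-:7].C[C:5](C)=[CH:8]c1ncco1>>C[C:5]1(C)[O:7][S:4][CH2:2][C@@H:8]1c1ncco1`

Read from left to right, both reactions drawn here are of one class: each is a 1,3-dipolar cycloaddition of a sulfine (a thiocarbonyl oxide) to an alkene.

The same sulfine enters the 3-pyridyl member and the oxazol-2-yl member: a methylene carbon, C2, is doubly bonded to S4, which carries the formal positive charge and a single bond to O7, which carries the formal negative charge. The alkene is built alike up to one position: C5 bears two methyl groups and is doubly bonded to C8, which bears one hydrogen and a ring. Two bonds form in each member, C2-C8 and O7-C5. C2-S4 drops to a single bond, and C8-C5 drops to a single bond; no bond is drawn as broken outright. The one group that is changed is the ring on C8, an atom that gains a bond. In the 3-pyridyl member it is a six-membered ring with one nitrogen, attached through a carbon that one further carbon separates from that nitrogen. In the oxazol-2-yl member it is a five-membered ring with one oxygen and one nitrogen, attached through the carbon that lies between them. Each product holds a saturated five-membered ring, running C5, O7, S4, C2, C8 and back to C5, with the formal charges gone; the two methyl groups remain on C5, and the changed group remains on C8, now a stereocentre.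

At 1.0 kcal/mol or less a gap counts as too close to call; the level B3LYP-D3(BJ)/def2-SVP and the gas phase hold for every barrier here; for either member a barrier is the height above the separated molecules; no structure is optimised anew for the other kind of energy: geometries and harmonic frequencies are those of B3LYP-D3(BJ)/def2-SVP; 298.15 K and 1 atm, ideal gas, are the conditions of the free energies; the free energy, unlike the electronic energy, counts that two separate molecules give up free motion to reach one saddle point.

For the 3-pyridyl member the barrier in electronic energy is 7.4 kcal/mol, for the oxazol-2-yl member it is 8.6 kcal/mol, a gap of 1.2 kcal/mol with the 3-pyridyl member as the lower.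

The 3-pyridyl member's barrier stands at 21.7 kcal/mol and the oxazol-2-yl member's at 22.6 kcal/mol in free energy; with 0.9 kcal/mol between the two, the barriers are too close to call.

With the change of the kind of energy the 3-pyridyl member's barrier moves by +14.3 kcal/mol and the oxazol-2-yl member's by +14.0 kcal/mol; the gap, the oxazol-2-yl member's barrier less the 3-pyridyl member's, goes from +1.2 kcal/mol to +0.9 kcal/mol: a move of 0.3 kcal/mol.

With 436 pairs of 356 reactions of this class counted, a gap moves by 0.4 kcal/mol in the median where a barrier moves by 14.8 kcal/mol (sizes alone), and by 0.8 kcal/mol or less in eight pairs of ten; 297 of the pairs have a gap that is called in electronic energy: in free energy the order is kept in 245 of these, turned round in none and too close to call in 52; this pair is one of those counted.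

As for a further pair of this class, the gap in free energy is usually found within 0.8 kcal/mol of the gap in electronic energy; against a gap's 0.4 kcal/mol, a barrier's own median move is 14.8 kcal/mol: twice as much or more; what is counted is how the change of the kind of energy carries through a pair, not the error of the harmonic treatment.

For this pair the gap's move is 0.3 kcal/mol: within the 0.8 kcal/mol of eight in ten; and the order that is called in electronic energy cannot be called in free energy.

How often such an estimate holds was counted on some computed cases of the class; for further cases it may hold less often.

A basis as small as def2-SVP describes oxidised sulfur poorly. On the same geometries the more reliable ωB97M-V/def2-TZVP gives electronic barriers of 18.2 kcal/mol for the 3-pyridyl member and 18.5 kcal/mol for the oxazol-2-yl member.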